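`CC[C@H:3]1[CH:4]=[CH:8][CH2:5][S@:9](=O)[O:6]1>>CC/[CH:3]=[CH:4]/[CH:8]=[CH2:5].O=[S:9]=[O:6]`

`O=[N+]([O-])c1cccc([C@H:3]2[CH:4]=[CH:8][CH2:5][S@:9](=O)[O:6]2)c1>>O=[N+]([O-])c1cccc(/[CH:3]=[CH:4]/[CH:8]=[CH2:5])c1.O=[S:9]=[O:6]`

As drawn, from left to right, either reaction is a retro-hetero-Diels-Alder loss of sulfur dioxide from a sultine to a diene.

In the ethyl member and the 3-nitrophenyl member alike, the reactant is built on the same ring of six atoms, which runs C3, C4, C8, C5, S9, O6 and back to C3. C4 and C8 carry the carbon-carbon double bond of the ring. C5 is a methylene group between C8 and S9. S9 is bonded in the ring to C5 and O6, and it also carries an oxygen atom outside the ring through a double bond. C3 holds one hydrogen and is bonded to C4, to O6 and to one further group.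

Two bonds of the ring break: C5-S9 and C3-O6. In the same step, C4-C3 and C5-C8 each rise to a double bond, C8-C4 drops to a single bond, and O6-S9 rises to a double bond.

The one group that is changed stands on C3, an atom of the breaking bond C3-O6. In the ethyl member it is an ethyl chain, attached to C3 through its methylene carbon. In the 3-nitrophenyl member it is a benzene ring attached directly to C3, with a nitro group meta to the point of attachment, away from the labelled atoms.

Each reaction gives sulfur dioxide, which holds S9 and O6, and an open-chain diene running from C3 to C5, with the changed group at its C3 end and a methylene end at C5.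

Which barrier is the lower is said only for gaps over 1.0 kcal/mol; no structure is optimised anew for either level: the geometries are those of B3LYP-D3(BJ)/def2-SVP; for either member a barrier is the height above the reactant at its lowest located minimum; every barrier below is an electronic energy in the gas phase.

At M06-2X/def2-TZVP, the ethyl member has a barrier of 25.1 kcal/mol and the 3-nitrophenyl member one of 21.8 kcal/mol; the gap is 3.3 kcal/mol, and the lower barrier is the 3-nitrophenyl member's.

At ωB97M-V/def2-TZVP one finds a barrier of 24.6 kcal/mol for the ethyl member and of 21.7 kcal/mol for the 3-nitrophenyl member; between the two lies a gap of 2.9 kcal/mol, the 3-nitrophenyl member being the lower.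

Between M06-2X/def2-TZVP and ωB97M-V/def2-TZVP the two barriers move by -0.5 kcal/mol (the ethyl member) and -0.1 kcal/mol (the 3-nitrophenyl member); the 3-nitrophenyl member's barrier less the ethyl member's makes a gap of -3.3 kcal/mol before the change and of -2.9 kcal/mol after, a move of 0.4 kcal/mol.

Among 240 counted pairs that 221 reactions of the class form, by size, the median move is 0.3 kcal/mol for a barrier and 0.2 kcal/mol for a gap, and eight gaps of ten move by 0.5 kcal/mol or less; where the gap is called at M06-2X/def2-TZVP, in 110 pairs, the order holds at ωB97M-V/def2-TZVP in 98, turns in none and is too close to call in 12; this pair is one of those counted.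

When a further pair of the class is taken up, the gap at M06-2X/def2-TZVP carries over to ωB97M-V/def2-TZVP as it is, within 0.5 kcal/mol in eight cases of ten; against a gap's 0.2 kcal/mol, a barrier's own median move is 0.3 kcal/mol: more, but not twice as much; the 0.5 kcal/mol comes from the spread of the gaps' moves and says nothing of the error of either level.

Worked on this pair: a move of 0.4 kcal/mol, within the allowance of 0.5 kcal/mol; the 3-nitrophenyl member has the lower barrier at M06-2X/def2-TZVP and at ωB97M-V/def2-TZVP alike: the order holds.

How often such an estimate holds was counted on some computed cases of the class; for further cases it may hold less often.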